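Notes to self on this one. The forecaster could see the structures, the bonds that change, the level, the medium and what was asked, and it saw no number from the calculation. The reaction as drawn: `C1(N2[C@H]([C@H](C=1c1sc3c(SC)[n+](cn3c1)[C@@H]1C[N:2]([C@@H](C1)C(=O)N(C)C)CCC[CH2:1][Br:9])C)[C@@H]([C@H](O)C)C2=O)C([O-])=O>>CSc1[n+]([C@H]2C[C@@H](C(N(C)C)=O)[N+:2]3(C2)[CH2:1]CCC3)cn2c1sc(C1=C(C(=O)[O-])N3C([C@H]([C@@H](C)O)[C@H]3[C@H]1C)=O)c2.[Br-:9]`. What happens here is a displacement of bromide by an amine of the same chain, which closes a ring.

Reading the drawing first. N2 is a tertiary amine nitrogen, with ring carbons on two sides and the bromobutyl arm on the third. That arm is a chain of four carbons ending in C1, which holds Br9. The ring carbon next to N2 bears the dimethylamide group. Elsewhere the molecule has a fused ring system with a formal positive charge and a carboxylate. Across the step, N2-C1 forms and C1-Br9 breaks. In the product N2 bears a formal positive charge and Br9 is bromide.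

The forecaster reasoned that the neutral nitrogen must separate charge as it attacks C1. It reasoned that the cationic ring and the amide group should reduce the nucleophilicity of N2. It thought the tether would hold the lone pair close to C1. It argued that a positively charged ring could stabilise the emerging bromide. From that balance the forecaster inferred a single figure for the barrier. It expected strong ionic character to leave C1-Br9 strongly stretched at the saddle point. It expected N2-C1 to be fairly advanced, and it thought the ring constraint should favour a compact distance.

Now for what came out. A neural network potential named OrbMol v2 gave both geometries and energies. Barriers count from the minimum on the reactant side, as gas-phase electronic energy, except where stated.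

How high is the step? The calculation puts it at a 27.8 kcal/mol barrier. The blind forecast of 23.0 kcal/mol for the barrier ended up 4.8 kcal/mol too low. For the step as a whole there is a reaction energy of -2.6 kcal/mol, from one end of the path to the other, with the products together as an ion pair. One initial conformer lies behind the barrier.

Next, the geometry and bonding of the two changing bonds. The Wiberg bond orders come from GFN2-xTB. The computed saddle point shows N2-C1 with a bond order of 0.34 at the saddle and C1-Br9 with a bond order of 0.53.

On the breaking bond, the optimised structures have a C1-Br9 separation of 1.95 Å at the path's reactant end and C1-Br9 at 2.53 Å at the transition state. The guess of 2.55 Å for C1-Br9 came out 0.02 Å too long.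

The forming bond appears with N2-C1 at 1.51 Å at the product end of the path and N2-C1 at 1.99 Å in the transition state. The guess of 2.03 Å for N2-C1 came out 0.04 Å too long. The potential was trained to match ωB97M-V/def2-TZVPD.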